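To run `CC/[CH:9]=[CH:5]\[CH:4]=[CH2:2].N#C[C:6]#[C:8]C#N>>CC[C@H:9]1[CH:5]=[CH:4][CH2:2][C:6](C#N)=[C:8]1C#N`, two bonds have to be made, C2-C6 and C9-C8, and no bond is broken outright. C2 is the methylene end of the chain, and C9 is the carbon at the other end, the one bearing the ethyl group. C6 and C8 are the two alkyne carbons, each with a cyano group. The rest is a reshuffle of the drawn bonds: C2-C4 drops to a single bond, C5-C9 drops to a single bond, C4-C5 rises to a double bond and C6-C8 drops to a double bond. C2, C4, C5, C9, C8 and C6 end up in a ring of six carbons, with the ethyl group still on C9.

As drawn, from left to right, this step is a Diels-Alder reaction with an alkyne as the dienophile.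

The saddle point and the minima on both sides were optimised at B3LYP-D3(BJ)/def2-SVP, and at the saddle point the reacting atoms form a ring of six atoms. Every other level here is a single point on those geometries. For anyone planning this step, the open questions are plain. How high is the barrier at the geometry's own level? What figure does a second functional give on the same basis set? What figure comes with a second basis set? And what does the reaction energy come to at each of these levels?

What follows is electronic energy at B3LYP-D3(BJ)/def2-SVP in the gas phase, with each barrier counted from the separated molecules, wherever nothing else is named. The geometry's own level gives a barrier that comes to 14.5 kcal/mol above the separated molecules, in electronic energy at B3LYP-D3(BJ)/def2-SVP in the gas phase. Single points on those geometries with the second functional on the same basis set show a barrier that comes to 18.1 kcal/mol above the separated molecules, in electronic energy at ωB97X-D/def2-SVP//B3LYP-D3(BJ)/def2-SVP in the gas phase. Keeping that functional and taking the second basis set, single points on those geometries bring a barrier that comes to 20.0 kcal/mol above the separated molecules, in electronic energy at ωB97X-D/def2-TZVP//B3LYP-D3(BJ)/def2-SVP in the gas phase.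

Now the far end of the step, the finished ring against the two starting molecules. The geometry's own level gives a reaction energy of -67.7 kcal/mol between the separate, relaxed molecules of the two sides, in electronic energy at B3LYP-D3(BJ)/def2-SVP in the gas phase. Single points on those geometries with the second functional on the same basis set show a reaction energy of -77.0 kcal/mol between the separate, relaxed molecules of the two sides, in electronic energy at ωB97X-D/def2-SVP//B3LYP-D3(BJ)/def2-SVP in the gas phase. With the second basis set, the calculation arrives at a reaction energy of -71.1 kcal/mol between the separate, relaxed molecules of the two sides, in electronic energy at ωB97X-D/def2-TZVP//B3LYP-D3(BJ)/def2-SVP in the gas phase.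

Back to the barrier, with each single-point level set against the geometry's own level. Going from B3LYP-D3(BJ)/def2-SVP to ωB97X-D/def2-SVP//B3LYP-D3(BJ)/def2-SVP, in electronic energy in the gas phase, raises the barrier, counted from the separated molecules, by 3.6 kcal/mol. For the second basis set, going from B3LYP-D3(BJ)/def2-SVP to ωB97X-D/def2-TZVP//B3LYP-D3(BJ)/def2-SVP, in electronic energy in the gas phase, raises the barrier, counted from the separated molecules, by 5.5 kcal/mol.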